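`CC(C)C[S@@:5](=O)[O:7][CH2:4][C:2](Cl)=[CH2:3]`

Both reactions run on the same skeleton. A three-carbon unit carries chlorine on its middle atom, C2; its end carbon C4 is tied to O7, O7 is tied to S5, and S5 also holds a doubly bonded oxygen. The isobutyl case is drawn as `CC(C)C[S@@:5](=O)[O:7][CH2:4][C:2](Cl)=[CH2:3]>>CC(C)C[S:5](=O)([CH2:3][C:2](Cl)=[CH2:4])=[O:7]`. C3-S5 forms and C4-O7 breaks in the same step, so the chain ends up on sulfur through its other end. C3-C2 drops to a single bond, C2-C4 rises to a double bond, and O7-S5 rises to a double bond. At the transition state the reacting atoms form a ring of five atoms.

What changes is the one group on S5: isobutyl in that drawing, benzyl in `[CH2:3]=[C:2](Cl)[CH2:4][O:7][S@:5](=O)Cc1ccccc1`. The group sits directly on an atom that gains a bond in this step. How high is the barrier with each group? And what happens at the bonds around S5?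

Energies are given in electronic energy at ωB97M-V/def2-TZVP//B3LYP-D3(BJ)/def2-SVP in the gas phase and a barrier is counted from the reactant at its lowest located minimum, unless something else is named. On swapping the group, from the isobutyl member to the benzyl member the barrier in electronic energy above the reactant at its lowest located minimum at ωB97M-V/def2-TZVP//B3LYP-D3(BJ)/def2-SVP in the gas phase goes down by 1.8 kcal/mol, from 38.1 kcal/mol to 36.3 kcal/mol.

Now the two saddle points, bond by bond. The charges are IAO charges and the bond orders are of Wiberg's kind, in the IAO basis, at B3LYP-D3(BJ)/def2-SVP. The bond to ask about now is C3-S5, the one that S5 gains. The optimised structures have 2.52 Å for C3-S5 and 2.00 Å for C4-O7 at the transition state of the isobutyl member, and 2.53 Å for C3-S5 and 2.04 Å for C4-O7 at the transition state of the benzyl member. The two members are about the same in the C3-S5 distance, the charge on C3, the charge on C4, the charge on O7 and the charge on S5, all at the transition state.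

Then comes C4-O7, which sits on O7, the neighbour of S5. For this breaking bond, C4-O7 at the transition state of the isobutyl member, 2.00 Å, is shorter than that bond at the transition state of the benzyl member, 2.04 Å. Which of the two bonds has come further in each member? At the transition state of the isobutyl member, C4-O7 is further along than C3-S5, and at the transition state of the benzyl member, C3-S5 is less advanced than C4-O7. And where on the path do these saddle points stand? In the calculation, the transition state is central in both members.

Where does the step end? The reaction energy in electronic energy between the reactant and the product, each at its lowest located minimum at ωB97M-V/def2-TZVP//B3LYP-D3(BJ)/def2-SVP in the gas phase for the isobutyl member, -10.2 kcal/mol, and that for the benzyl member, -10.7 kcal/mol, are about the same.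

Back to the barriers, now from the method that gave the geometries: the barrier in electronic energy above the reactant at its lowest located minimum at B3LYP-D3(BJ)/def2-SVP in the gas phase for the isobutyl member, 37.4 kcal/mol, and that for the benzyl member, 36.4 kcal/mol, are about the same.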